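`C/[C:1](C1OCCO1)=[S+:8]\[O-:2].C[CH:3]=[CH2:6]`

Bonds to sort out in this step: C1-C3 and O2-C6 have to form in `C/[C:1](C1OCCO1)=[S+:8]\[O-:2].C[CH:3]=[CH2:6]>>C[C@@:1]1(C2OCCO2)[S:8][O:2][CH2:6][C@H:3]1C`. The step drawn here, read from left to right, is a 1,3-dipolar cycloaddition of a sulfine (a thiocarbonyl oxide) to an alkene.

Reading the drawing: C1 carries a methyl group and a five-membered ring with two oxygens, and it is double-bonded to S8. S8 bears the positive formal charge, and O2 on S8 bears the negative one. On the alkene, C3 carries the methyl group and C6 is the methylene end. C1-S8 drops to a single bond. C3-C6 drops to a single bond. S8-O2 is drawn single on both sides. In the product, C1, S8, O2, C6 and C3 close a five-membered ring, and both formal charges are gone. The saddle point is exo, and its reacting atoms form a ring of five atoms.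

The saddle point and the minima on both sides were optimised at B3LYP-D3(BJ)/def2-SVP. Every other level in these notes is a single point on those geometries. What does the barrier come to at each level, and how far does each stand from the geometry's own level? What is the reaction energy at each?

For these notes, energies are given in electronic energy at B3LYP-D3(BJ)/def2-SVP in the gas phase, unless something else is named, and a barrier is counted from the separated molecules. The starting figure from the calculation is a barrier of 16.1 kcal/mol in electronic energy above the separated molecules at B3LYP-D3(BJ)/def2-SVP in the gas phase. For the whole step, the calculation has a reaction energy of -42.4 kcal/mol in electronic energy between the separate, relaxed molecules of the two sides at B3LYP-D3(BJ)/def2-SVP in the gas phase.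

Next in line is the other basis set, at B3LYP-D3(BJ)/def2-TZVP. How high is the barrier there? On those geometries the answer is a barrier of 24.8 kcal/mol in electronic energy above the separated molecules at B3LYP-D3(BJ)/def2-TZVP//B3LYP-D3(BJ)/def2-SVP in the gas phase. Set against B3LYP-D3(BJ)/def2-SVP, B3LYP-D3(BJ)/def2-TZVP//B3LYP-D3(BJ)/def2-SVP raises the barrier, counted from the separated molecules, by 8.7 kcal/mol, both in electronic energy in the gas phase. For the whole step, next comes a reaction energy of -24.4 kcal/mol in electronic energy between the separate, relaxed molecules of the two sides at B3LYP-D3(BJ)/def2-TZVP//B3LYP-D3(BJ)/def2-SVP in the gas phase.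

Now the other functional, with the basis set of the optimisation kept: PBE0-D3(BJ)/def2-SVP. What does the barrier come to here? The calculation arrives at a barrier of 16.2 kcal/mol in electronic energy above the separated molecules at PBE0-D3(BJ)/def2-SVP//B3LYP-D3(BJ)/def2-SVP in the gas phase. Set against B3LYP-D3(BJ)/def2-SVP, PBE0-D3(BJ)/def2-SVP//B3LYP-D3(BJ)/def2-SVP moves the barrier, counted from the separated molecules, by 0.1 kcal/mol, which counts as about the same, both in electronic energy in the gas phase. The step as a whole comes out with a reaction energy of -49.4 kcal/mol in electronic energy between the separate, relaxed molecules of the two sides at PBE0-D3(BJ)/def2-SVP//B3LYP-D3(BJ)/def2-SVP in the gas phase.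

Then both changes at once: PBE0-D3(BJ)/def2-TZVP. On the same geometries, the calculation lands on a barrier of 24.1 kcal/mol in electronic energy above the separated molecules at PBE0-D3(BJ)/def2-TZVP//B3LYP-D3(BJ)/def2-SVP in the gas phase. The whole step carries a reaction energy of -33.2 kcal/mol in electronic energy between the separate, relaxed molecules of the two sides at PBE0-D3(BJ)/def2-TZVP//B3LYP-D3(BJ)/def2-SVP in the gas phase. Set against B3LYP-D3(BJ)/def2-SVP, PBE0-D3(BJ)/def2-TZVP//B3LYP-D3(BJ)/def2-SVP raises the barrier, counted from the separated molecules, by 8.0 kcal/mol, both in electronic energy in the gas phase.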